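`FC(F)(F)[C:7]#[N+:6][O-:1].C[C:2]1=[CH:9]CCC1=O>>C[C@@:2]12C(=O)CC[C@@H:9]1[O:1][N:6]=[C:7]2C(F)(F)F`

`FC(F)(F)[C:7]#[N+:6][O-:1].CO[C:2]1=[CH:9]CCC1=O>>CO[C@:2]12C(=O)CC[C@H:9]1[O:1][N:6]=[C:7]2C(F)(F)F`

Read from left to right, both reactions drawn here are of one class: each is a 1,3-dipolar cycloaddition of a nitrile oxide to an alkene.

What stays the same in both reactions is the nitrile oxide and the set of bonds that change. In the nitrile oxide, O1 carries a formal negative charge, N6 a formal positive charge, and a triple bond joins N6 to C7, which bears a trifluoromethyl group. The other partner in each reaction is a cyclopentenone, a ring of five carbon atoms that holds a ketone and the double bond C2-C9. C2 stands next to the ketone carbon; C9 carries one hydrogen and is bonded to a methylene group of the ring. Two bonds form, C7-C2 and O1-C9, and no bond is drawn as breaking. C2-C9 drops to a single bond, and C7-N6, drawn triple in the nitrile oxide, is drawn double in the product. The one group that is changed sits on C2, directly on an atom that gains a bond: the methyl member has a methyl group there, and the methoxy member has a methoxy group, bound to C2 through its oxygen. Each product is bicyclic: a new ring of five atoms, O1, N6, C7, C2 and C9, shares the C2-C9 bond with the carbocycle, which keeps its ketone. In each product, C2 is bonded to C7, C9, the ketone carbon and the changed group.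

Both kinds of energy are computed on one set of geometries, optimised at B3LYP-D3(BJ)/def2-SVP, with the harmonic frequencies from there; all barriers here come from one level, B3LYP-D3(BJ)/def2-SVP, in the gas phase; for either member a barrier is the height above the separated molecules; gaps of 1.0 kcal/mol or less are left uncalled; to get the zero-point-corrected energy, the harmonic vibrations' zero-point energy is added to the electronic energy.

In electronic energy, the methyl member has a barrier of 7.4 kcal/mol and the methoxy member one of 8.6 kcal/mol; the methyl member's is the lower by 1.2 kcal/mol.

For the methyl member the barrier in the zero-point-corrected energy is 8.2 kcal/mol, for the methoxy member it is 9.2 kcal/mol, a gap of 1.0 kcal/mol: too close to call.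

The change from electronic energy to the zero-point-corrected energy moves the methyl member's barrier by +0.8 kcal/mol and the methoxy member's by +0.6 kcal/mol; taken as the methoxy member's barrier less the methyl member's, the gap is +1.2 kcal/mol in electronic energy and +1.0 kcal/mol in the zero-point-corrected energy, a move of 0.2 kcal/mol.

For the 781 pairs counted in this class, which 884 reactions make up, a single barrier moves by a median of 0.8 kcal/mol, the gap of a pair by a median of 0.2 kcal/mol, signs left aside; eight of ten gaps stay within 0.4 kcal/mol; where the gap is called in electronic energy, in 445 pairs, the order holds in the zero-point-corrected energy in 422, turns in none and is too close to call in 23; the count takes in this pair too.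

For a further pair of this class, the gap in the zero-point-corrected energy is estimated as the gap in electronic energy, plus or minus 0.4 kcal/mol in eight cases of ten; the barriers themselves move at least twice as far: 0.8 kcal/mol in the median against 0.2 kcal/mol; these numbers leave aside how near the harmonic treatment comes to the truth.

Worked on this pair: a move of 0.2 kcal/mol, within the allowance of 0.4 kcal/mol; the methyl member has the lower barrier in electronic energy; in the zero-point-corrected energy the two are too close to call.

How often such an estimate holds was counted on some computed cases of the class; for further cases it may hold less often.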